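Let us begin with what the forecaster could see: the structures, the bonds that change, the level, the medium and the question asked. What it could not see was any number from the calculation. On the board we write the step as `C1C[C:2](=[O+:1][O-:9])C1.[OH2:5]>>C1C[C:2]([O:1][OH:9])([OH:5])C1`. As drawn, from left to right, this step is a gas-phase addition of the O-H bond of a single water or alcohol molecule across a carbonyl oxide. Partner A is `[O-:9][O+:1]=[C:2]1CCC1`, which bears O1, C2 and O9, and partner B is `[OH2:5]`, which bears O5 and H5.

Let us read the drawing slowly. C2 belongs to a four-membered ring of carbons and bears O1, and O1 bears O9. The formal charges stand on those two oxygens, plus on O1 and minus on O9. Across the arrow, C2-O5 forms, O9-H5 forms and O5-H5 breaks, while C2-O1 drops to a single bond. That makes two bonds that form and one that breaks. C2 ends up with O5 and O1 on it, and H5 ends up on O9.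

The forecaster reasoned that the alkyl arms of the ring would make C2 a poorer electrophile than in the parent case, and that this would push the barrier up. It reasoned that the four-membered ring would pull the barrier back down a little, because the angle at C2 should relax as the carbon turns tetrahedral. The forecaster thought that C2-O5 would still be long at the saddle point, with the proton transfer lagging only slightly. It pictured O9-H5 as partly made and O5-H5 as stretched to match. The forecaster judged that bond formation and proton transfer would have come about equally far, with the carbon-oxygen contact somewhat ahead, and that the transition state should be central overall.

Now we turn to the calculation, and to energies. Energies are given in electronic energy at B3LYP-D3(BJ)/def2-TZVP//B3LYP-D3(BJ)/def2-SVP in the gas phase, unless something else is named, and a barrier is counted from the complex of the two partners. The climb comes out as a barrier of 9.8 kcal/mol in electronic energy above the complex of the two partners at B3LYP-D3(BJ)/def2-TZVP//B3LYP-D3(BJ)/def2-SVP in the gas phase. The blind forecast of 12.0 kcal/mol for the barrier in electronic energy above the complex of the two partners at B3LYP-D3(BJ)/def2-TZVP//B3LYP-D3(BJ)/def2-SVP in the gas phase came out 2.2 kcal/mol too high. Over the whole step we have a reaction energy in electronic energy between the minima at the two ends of the path at B3LYP-D3(BJ)/def2-TZVP//B3LYP-D3(BJ)/def2-SVP in the gas phase that comes to -28.5 kcal/mol. Between those two ends, the path runs in one stage.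

What does the climb cost each partner? The electronic distortion energy of partner B at B3LYP-D3(BJ)/def2-SVP in the gas phase, 7.2 kcal/mol, is smaller than that of partner A, 13.1 kcal/mol. Against that cost stands an electronic interaction energy of -30.4 kcal/mol between the two distorted partners at the transition state at B3LYP-D3(BJ)/def2-SVP in the gas phase. And which frontier orbitals face each other across the smaller gap? On the board we put the HOMO of partner B at -7.9 eV at B3LYP-D3(BJ)/def2-SVP beside the LUMO of partner A at -1.9 eV at B3LYP-D3(BJ)/def2-SVP. For the whole comparison, the gap from the HOMO of partner B to the LUMO of partner A at B3LYP-D3(BJ)/def2-SVP, 6.1 eV, is smaller than the gap from the HOMO of partner A to the LUMO of partner B at B3LYP-D3(BJ)/def2-SVP, 7.2 eV.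

Let us now draw the saddle point itself and write lengths on it. The path ends with C2-O5 measuring 1.40 Å at the product end of the path, and the optimised saddle point has C2-O5 measuring 2.02 Å at the transition state. The forecast of 1.95 Å for C2-O5 came out 0.07 Å too short, which counts as a hit.

Over on the other side of partner B, the product end gives O9-H5 measuring 0.98 Å at the product end of the path, and the saddle point gives O9-H5 measuring 1.43 Å at the transition state. The forecast of 1.30 Å for O9-H5 came out 0.13 Å too short. The bond that breaks starts from O5-H5 measuring 0.99 Å at the reactant end of the path, and the saddle point has O5-H5 measuring 1.09 Å at the transition state.

Lengths now give way to electron counts. Charges are IAO charges and bond orders are Wiberg bond orders in the IAO basis, at B3LYP-D3(BJ)/def2-SVP. Across the two partners, partner B has given up 0.04 e of charge at the transition state, and partner A has taken up 0.04 e of charge at the transition state. At the attacking oxygen we write O5 with a charge of -0.73 e at the reactant end of the path and O5 with a charge of -0.62 e at the transition state.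

On the three drawn bonds, the saddle point carries a bond order of 0.33 for C2-O5, a bond order of 0.30 for O9-H5 and a bond order of 0.59 for O5-H5. The drawn double bond of partner A stands at a bond order of 1.37 for C2-O1. For the two bonds that form, C2-O5 has covered 33% of the way to its product bond order, and O9-H5 has covered 25% of the way to its product bond order. For the bond that breaks, O5-H5 has covered 24% of the way to its product bond order. At the transition state, O9-H5 and O5-H5 are about equally far along, and along the path O9-H5 and O5-H5 change together. Setting the three side by side, the three forming and breaking bonds have made 27% of their change in bond order on average at the transition state.

That brings us to the look of the transition state as a whole. The blind forecast that the transition state would be central does not hold: the saddle point is early.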